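`[H]/N=C1/[C:8](N)(/[C:7](C)=[N:3]/[H])[C:1]1(C)[OH:6]`

The bonds to make and break, N3-H6 on one side and O6-H6 and C8-C1 on the other, all sit in this reaction: `[H]/N=C1/[C:8](N)(/[C:7](C)=[N:3]/[H])[C:1]1(C)[OH:6]>>[H]/N=C(/[C:8](N)=[C:7](/C)[NH2:3])[C:1](C)=[O:6]`. Its class: steps of two public data sets, computed anew, in which bonds between the same elements form, break and change their order in the same pattern.

The reactant is built on a three-membered carbon ring. Its corners are C1, C8 and a third carbon that carries an imine group outside the ring, with a hydrogen on the imine nitrogen. C1 bears a methyl group and a hydroxyl group, whose oxygen is O6 and whose hydrogen is H6. C8 bears an amino group and a side chain that starts at C7. C7 carries a methyl group and is doubly bonded to N3, and N3 has one hydrogen of its own. The hydroxyl group on one ring corner and the side-chain nitrogen on the next corner are the two ends that have to meet.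

H6 leaves O6 and goes to N3: the O6-H6 bond breaks and the N3-H6 bond forms. C8-C1 breaks in the same step, and that opens the three-membered ring. The chain from O6 to N3 runs through C1, C8 and C7, and at the saddle point the reacting atoms form a ring of six atoms. Three bonds along that chain change order: C1-O6 rises to a double bond, C8-C7 rises to a double bond, and C7-N3 drops to a single bond.

The product has no ring. New in it are a ketone at C1 and a carbon-carbon double bond between C8 and C7, with an amino group on each of those two carbons. The imine carbon, still with its imine group, now links C1 and C8.

Both barriers are electronic energies in the gas phase, counted from the minimum at the reactant end of the path, on geometries from B3LYP-D3(BJ)/def2-SVP. +0.1 kcal/mol: by so much this step's barrier moves from M06-2X/def2-TZVP, 5.4 kcal/mol, to ωB97M-V/def2-TZVP, 5.5 kcal/mol. Over 31 steps of the class, computed alike, that change has a median of +0.5 kcal/mol; its middle eight tenths run from -0.1 kcal/mol to +1.4 kcal/mol: this step lies inside that span. The class's median move, +0.5 kcal/mol, is small: what counts on a next step of this class computed alike is the allowance: the barrier at M06-2X/def2-TZVP with the median added came within 0.9 kcal/mol of the barrier at ωB97M-V/def2-TZVP in eight of ten or more of these steps. For this step the sum is 5.9 kcal/mol and the barrier at ωB97M-V/def2-TZVP 5.5 kcal/mol: 0.4 kcal/mol apart, within the allowance; without the median added the miss is 0.1 kcal/mol; this step is itself among the 31 steps counted.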